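Student: How high is the barrier when `NC(=O)N(O)NC=O` rearranges to `NC(=O)OC1NN1O`, and what does the transition state look like?

Tutor: Let us begin with a forecaster who tried to answer exactly that. It had the two drawn structures, the list of bonds that change, and the level and medium of the calculation to come. It had no energy, no length and no optimised geometry.

Here is the step with labels: `N[C:9](=O)[N:2](O)N[CH:4]=[O:8]>>N[C:9](=O)[O:8][CH:4]1N[N:2]1O`. Reading the drawing is free to anyone. The carbamoyl carbon C9 is attached to N2, the nitrogen that bears the hydroxy group. N2 is joined to a second nitrogen, and that one carries the formyl group made of C4 and O8. In the product C9 sits on O8, and N2 is bonded to C4, so a ring of three atoms has closed: C4, N2 and the nitrogen between them. In terms of bonds, N2-C4 forms, C9-O8 forms and N2-C9 breaks, all in the same step.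

The forecaster reasoned that the amide-type N2-C9 bond would be costly to give up. It thought that the small ring with two adjacent nitrogens should make the product lie above the reactant in energy. The forecaster argued that three bonding changes in one neutral gas-phase molecule, with the chain bent to allow both the acyl transfer and the ring closure, should give a high barrier. The forecaster inferred that a climb of this kind should put the transition state toward the product side, so it expected C9-O8 to be fairly short there and expected N2-C9 to be noticeably stretched. Its guess for the look of the transition state was late.

Now to the calculation, geometry before energy. The reacting atoms N2, C4, O8 and C9 form a ring of four atoms at the saddle point. The bond that carries the carbamoyl group to oxygen comes out in the optimised structure as C9-O8 at 1.89 Å at the transition state, against C9-O8 at 1.37 Å at the product end of the path. On this distance, the blind forecast of 1.75 Å for C9-O8 at the transition state came out 0.14 Å too short, which counts as a hit. The bond that lets the carbamoyl group go starts as N2-C9 at 1.42 Å at the reactant end of the path, and the saddle point has N2-C9 at 1.83 Å at the transition state. The forecast of 1.95 Å for N2-C9 came out 0.12 Å too long, which counts as a hit. The ring-closing contact completes the geometry, with N2-C4 at 1.47 Å and N2-C4 at 1.42 Å at the product end of the path.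

For the energy a convention is needed: the level is ωB97M-V/def2-TZVP//B3LYP-D3(BJ)/def2-SVP in the gas phase and the energies are given in electronic energy, unless something else is named; a barrier is counted from the minimum at the reactant end of the path. The climb from the reactant is found as a 70.7 kcal/mol barrier in electronic energy above the minimum at the reactant end of the path at ωB97M-V/def2-TZVP//B3LYP-D3(BJ)/def2-SVP in the gas phase. Against that value, the blind forecast of 48.0 kcal/mol for the barrier in electronic energy above the minimum at the reactant end of the path at ωB97M-V/def2-TZVP//B3LYP-D3(BJ)/def2-SVP in the gas phase came out 22.7 kcal/mol too low. The other end of the path is described by a reaction energy in electronic energy between the minima at the two ends of the path at ωB97M-V/def2-TZVP//B3LYP-D3(BJ)/def2-SVP in the gas phase that comes to 26.1 kcal/mol.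

What remains is how far each bond has come at the top. A word on definitions: the charges are IAO charges and the bond orders are of Wiberg's kind, in the IAO basis, at B3LYP-D3(BJ)/def2-SVP. For the ring closure, N2-C4 has made 85% of its change in bond order at the transition state. For the acyl transfer, C9-O8 has made 38% of its change in bond order, and N2-C9 has made 55% of its change in bond order. Counting all three, on average the three forming and breaking bonds stand at 59% of their change in bond order. As to where the saddle point lies along the path, the blind forecast that the transition state would be late does not hold: the saddle point is central.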